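`C1C[N+:3]([O-:4])=[CH:7]C1.C[C:9](C)=[N:5]C(F)(F)F`

The bonds to be made are C7-N5 and O4-C9, in the reaction `C1C[N+:3]([O-:4])=[CH:7]C1.C[C:9](C)=[N:5]C(F)(F)F>>C[C:9]1(C)[O:4][N:3]2CCC[C@@H:7]2[N:5]1C(F)(F)F`. C7-N3 drops to a single bond, and N5-C9 drops to a single bond as well. As drawn, from left to right, this step is a 1,3-dipolar cycloaddition of a nitrone to an imine. The nitrone `C1C[N+:3]([O-:4])=[CH:7]C1` is a five-membered ring in which N3 carries the formal positive charge, O4 the formal negative charge and C7 a hydrogen; three methylene groups complete the ring from C7 back to N3. The imine `C[C:9](C)=[N:5]C(F)(F)F` holds two methyl groups on C9 and the trifluoromethyl group on N5. C7 is the carbon of the drawn double bond to N3, and C9 is the carbon of the drawn double bond to N5. Each new bond joins one atom of the nitrone to one atom of the imine: O4 bonds to C9, and C7 bonds to N5. The product `C[C:9]1(C)[O:4][N:3]2CCC[C@@H:7]2[N:5]1C(F)(F)F` has the original ring and a second five-membered ring, made of O4, N3, C7, N5 and C9. The two methyl groups stay on C9, which now bears O4 and N5; the trifluoromethyl group stays on N5, now bonded to C7 and C9. The transition state treated here is exo.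

The path comes next, and with it the energies and the bond orders. What follows is electronic energy at B3LYP-D3(BJ)/def2-SVP in the gas phase, with each barrier counted from the complex of the two partners, wherever nothing else is named. Bond orders are Wiberg bond orders in the IAO basis and charges are IAO charges. The atoms to look at are C7 with N5, and O4 with C9. 50% into the stretch of the path in which the bonds change, the electronic energy at B3LYP-D3(BJ)/def2-SVP in the gas phase stands at 15.1 kcal/mol above the complex of the two partners; C7-N5 is 2.28 Å long (bond order 0.20), O4-C9 is 1.95 Å long (0.38). Where does the transition state lie? The transition state comes at 61% of the stretch of the path in which the bonds change. How high does it stand? The climb comes out as a 16.6 kcal/mol barrier in electronic energy above the complex of the two partners at B3LYP-D3(BJ)/def2-SVP in the gas phase. Beside it stands a 16.2 kcal/mol barrier in electronic energy above the complex of the two partners at ωB97M-V/def2-TZVP//B3LYP-D3(BJ)/def2-SVP in the gas phase. How far have the two forming bonds come there? The two forming bonds have made 47% of their change in bond order at the transition state, on average: by that measure (under 40% early, over 60% late) it is central; where it lies on the way, in per cent of the stretch, is another measure. The path has a single stage. Beyond the saddle point, the pairs C7 with N5 and O4 with C9 are the ones to look at again. 76% into the stretch of the path in which the bonds change, the electronic energy at B3LYP-D3(BJ)/def2-SVP in the gas phase stands at 13.2 kcal/mol above the complex of the two partners; C7-N5 is 1.96 Å long (bond order 0.54), O4-C9 is 1.60 Å long (0.75). From the point at 76% of that stretch the energy has 22.6 kcal/mol yet to fall to the minimum at the product end of the path. The calculation gives a reaction energy that comes to -9.4 kcal/mol in electronic energy between the minima at the two ends of the path at B3LYP-D3(BJ)/def2-SVP in the gas phase.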